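`Cl/[CH:7]=[CH:4]/[CH:2]=[CH2:5].C1CC1[CH:1]=[O:6]`

Notes to self on what "the barrier" means for this cycloaddition. Bond bookkeeping to start: C5-C1 forms and C7-O6 forms. Inside the diene, C5-C2 drops to a single bond, C4-C7 drops to a single bond, and C2-C4 rises to a double bond. In the aldehyde, C1-O6 drops to a single bond. The diene is `C=C/C=C/Cl`, the aldehyde is `O=CC1CC1`, and the product `Cl[C@H]1C=CC[C@H](C2CC2)O1` holds a six-membered ring with one oxygen atom in it. At the saddle point the reacting atoms form a ring of six atoms, and the approach is exo.

One saddle point, then, but how high is it? Which kind of energy is meant, and from where is the count taken? The convention comes before any number: energies are given in electronic energy at ωB97M-V/def2-TZVP//B3LYP-D3(BJ)/def2-SVP in the gas phase, unless something else is named, and a barrier is counted from the separated molecules.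

With that fixed, the calculation finds a 28.8 kcal/mol barrier in electronic energy above the separated molecules at ωB97M-V/def2-TZVP//B3LYP-D3(BJ)/def2-SVP in the gas phase.

Now the ladder of energy kinds. Zero-point energy is the vibrational energy that a molecule keeps even in its lowest vibrational state. For the geometry level, going from electronic energy to electronic energy with zero-point energy at B3LYP-D3(BJ)/def2-SVP in the gas phase raises the barrier, counted from the separated molecules, by 1.7 kcal/mol. The corresponding single-point value is a 30.5 kcal/mol barrier in electronic energy with zero-point energy above the separated molecules at ωB97M-V/def2-TZVP//B3LYP-D3(BJ)/def2-SVP in the gas phase. On to thermal corrections: going from electronic energy to enthalpy at B3LYP-D3(BJ)/def2-SVP in the gas phase moves the barrier, counted from the separated molecules, by 0.7 kcal/mol, which counts as about the same. What does the free energy do to the number? Here going from electronic energy to free energy (harmonic, 1 atm) at B3LYP-D3(BJ)/def2-SVP in the gas phase raises the barrier, counted from the separated molecules, by 14.5 kcal/mol. At the single-point level this comes out as a 43.3 kcal/mol barrier in free energy (harmonic, 1 atm) above the separated molecules at ωB97M-V/def2-TZVP//B3LYP-D3(BJ)/def2-SVP in the gas phase. Treating the low modes differently yields a 44.0 kcal/mol barrier in free energy (low modes after Grimme, 1 atm) above the separated molecules at ωB97M-V/def2-TZVP//B3LYP-D3(BJ)/def2-SVP in the gas phase. Changing the standard state of the harmonic value leaves a 41.4 kcal/mol barrier in free energy (harmonic, 1 M) above the separated molecules at ωB97M-V/def2-TZVP//B3LYP-D3(BJ)/def2-SVP in the gas phase.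

Next, the starting point of the count. The two partners can form a complex ahead of the saddle point, and that complex is a zero of its own. Counting from it, I get a 30.4 kcal/mol barrier in electronic energy above the complex of the two partners at ωB97M-V/def2-TZVP//B3LYP-D3(BJ)/def2-SVP in the gas phase. In free energy the same zero gives a 34.8 kcal/mol barrier in free energy (harmonic, 1 M) above the complex of the two partners at ωB97M-V/def2-TZVP//B3LYP-D3(BJ)/def2-SVP in the gas phase. How far apart do the two zeros lie at the geometry level? There, counted from the complex of the two partners the barrier in electronic energy at B3LYP-D3(BJ)/def2-SVP in the gas phase is 3.0 kcal/mol higher than counted from the separated molecules. Keep basis-set superposition in mind: with a double-zeta basis, partners that sit close use each other's basis functions, so the complex and the saddle point both come out a few kcal/mol too low relative to the separated molecules.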